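`CC(C)(c1c(F)c(F)c(F)c(F)c1F)[C:2]#[CH:9].C[S:6][OH:8]>>CC(C)(c1c(F)c(F)c(F)c(F)c1F)/[CH:2]=[CH:9]/[S@:6](C)=[O:8]`

`CCC(=O)C(C)(C)[C:2]#[CH:9].C[S:6][OH:8]>>CCC(=O)C(C)(C)/[CH:2]=[CH:9]/[S@:6](C)=[O:8]`

Taken from left to right as drawn, each of the two reactions is a syn addition of a sulfenic acid to an alkyne over five centres, giving the vinyl sulfoxide.

The single change between the two structures is one group: the pentafluorophenyl member carries a pentafluorophenyl ring where the propanoyl member carries a propanoyl group, and the sulfenic acid is the same molecule in both. The left-hand side of each reaction holds two molecules. One is the terminal alkyne, with a triple bond between C2 and C9 and a hydrogen on C9. The other is the sulfenic acid, in which S6 bears a methyl group and is bonded to O8, and O8 is bonded to H8. The right-hand side of each reaction holds one molecule, the vinyl sulfoxide. For both members, the right-hand side has two bonds that the left-hand side lacks, C2-H8 and C9-S6, and O8-H8 is gone. C2-C9 is drawn triple on the left-hand side and double on the right-hand side, and the sulfur-oxygen bond is drawn single on the left-hand side and double on the right-hand side. On the left-hand side, the changed group is bonded to the carbon that bears two methyl groups, and that carbon is bonded to C2. The group therefore stands one carbon away from C2, on no atom whose bonds change. On the right-hand side it holds that same position, with the former H8 now on C2 and S6 on C9.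

Two reaction energies within 1.0 kcal/mol of each other are too close to call; otherwise the more negative one is named as the lower; the same structures, those optimised at B3LYP-D3(BJ)/def2-SVP, are used at both levels; a reaction energy is, for both members, the difference between the separate, relaxed molecules of the two sides, left-hand side subtracted from right-hand side; only the level changes; the reaction energies stay electronic and in the gas phase.

The reaction energies at B3LYP/def2-SVP are -20.8 kcal/mol (the pentafluorophenyl member) and -19.1 kcal/mol (the propanoyl member): the pentafluorophenyl member is lower in reaction energy by 1.7 kcal/mol.

At B3LYP-D3(BJ)/def2-SVP, -27.7 kcal/mol is computed as the reaction energy of the pentafluorophenyl member, -25.5 kcal/mol as that of the propanoyl member; the pentafluorophenyl member's reaction energy is the lower of the two, by 2.2 kcal/mol.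

The difference, the propanoyl member's reaction energy less the pentafluorophenyl member's, is itself a reaction energy: that of a formal exchange, the propanoyl member's reaction run forwards and the pentafluorophenyl member's run backwards.

As the level changes, the pentafluorophenyl member's reaction energy shifts by -6.9 kcal/mol, the propanoyl member's by -6.4 kcal/mol; with its sign, the difference is +1.7 kcal/mol before and +2.2 kcal/mol after the change, 0.5 kcal/mol apart.

For this class the count runs over 279 pairs, which draw on 200 reactions: a pair's difference changes by a median of 0.4 kcal/mol, against 6.6 kcal/mol for a reaction energy alone, both as sizes; in eight pairs out of ten the change is 0.9 kcal/mol or less; of 184 pairs with a lower member at B3LYP/def2-SVP, that member is still the lower at B3LYP-D3(BJ)/def2-SVP in 170, the other one in none, and the call is too close in 14; the pairs counted for the class include this pair.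

If a pair is a new one of this class, the difference at B3LYP/def2-SVP is kept as the estimate at B3LYP-D3(BJ)/def2-SVP, with 0.9 kcal/mol either way covering eight cases out of ten; the lower member stays the lower in 170 of 184 pairs that can be ranked; for a single reaction energy the median shift is 6.6 kcal/mol: at least twice a difference's 0.4 kcal/mol; what is measured is the change of level, not the error of either level.

For this pair the rule is off by 0.5 kcal/mol, a miss within the 0.9 kcal/mol that covers eight pairs in ten; the pentafluorophenyl member stays the lower member, at B3LYP/def2-SVP and at B3LYP-D3(BJ)/def2-SVP.

How often such an estimate holds was counted on some computed cases of the class; for further cases it may hold less often.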